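`COC/[CH:3]=[CH:6]/[CH2:9][O:5][C:1]#[N:2]`

Let's begin with the ring of six reacting atoms at the transition state of this step: N2, C1, O5, C9, C6 and C3, in that order around it. Read the reaction as drawn, labels and all: `COC/[CH:3]=[CH:6]/[CH2:9][O:5][C:1]#[N:2]>>COC[C@H:3]([CH:6]=[CH2:9])[N:2]=[C:1]=[O:5]`. What do you have in the reactant? You have a chain of four carbons with a methoxy group at one end and a cyanate group at the other. Start at the cyanate end. N2 is triply bonded to C1, C1 is singly bonded to O5, and O5 is bonded to the methylene carbon C9. C9 is singly bonded to C6, and C6 is doubly bonded to C3, which bears the methoxymethyl group.

And in the product? N2 now stands on C3, and C1 sits between N2 and O5 with a double bond to each, so the group is an isocyanate. C6 and C9 have become a vinyl group with C9 as its terminal methylene. C3 now carries four different groups: a hydrogen, the methoxymethyl group, the vinyl group and N2. Every atom of the reactant is still there, so the two structures are isomers.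

Which bonds have to change? Take the carbon chain. O5-C9 breaks, C9-C6 rises to a double bond and C6-C3 drops to a single bond. The nitrogen arrives at C3, the carbon at the other end of the three-carbon unit C9, C6, C3, where N2-C3 forms. How high is the barrier to all of this?

No structure was relaxed in a solvent: each number there rests on single points at the gas-phase geometries and is set against the gas phase; energies are electronic, at B3LYP-D3(BJ)/def2-SVP, the barrier counted from the minimum at the reactant end of the path; 0.5 kcal/mol or less counts as about the same. The calculation gives a barrier of 14.6 kcal/mol in the gas phase. The conductor-like model lowers the barrier by 0.6 kcal/mol in acetonitrile and lowers it by 0.3 kcal/mol in toluene: the second counts as about the same as in the gas phase. SMD lowers the barrier by 1.1 kcal/mol in acetonitrile and lowers it by 0.7 kcal/mol in toluene. For each solvent the two continuum models, the conductor-like one and SMD, give barriers within 0.5 kcal/mol of each other. Charges are IAO charges. The labelled atoms are, as drawn, the cyanate's C1, N2 and O5 and the chain carbons C9, C6 and C3; at them N2-C3 forms, O5-C9 breaks, C1-O5 rises to a double bond, C9-C6 rises to a double bond, N2-C1 goes from a triple bond to a double bond and C6-C3 drops to a single bond. The labelled atoms bear 0.23 e more charge, whatever its sign, at the transition state than at the reactant end of the path. Of every 100 steps computed alike whose labelled atoms bear over 0.10 e more charge, signs aside, at the transition state, acetonitrile in the conductor-like model lowers the barrier in 73, leaves it about the same in 20 and raises it in 7: this step is one of the 73 with the lower barrier; in SMD acetonitrile lowers this step's barrier.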